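On the dienophile `O=C1[CH:7]=[CH:8]C(=O)C(Br)=C1`, C7 and C8 are the two ring carbons of the double bond that bears no bromine. Each carries a hydrogen and sits next to a carbonyl carbon. The bromine stands on the other ring double bond, on the far side of the carbonyl carbon next to C8. On the diene `[CH2:1]=[CH:5]/[CH:4]=[CH:6]/C(F)(F)F`, C1 is a bare methylene end, and C6 at the other end carries the trifluoromethyl group. Drawn with its labels, the reaction is `FC(F)(F)/[CH:6]=[CH:4]/[CH:5]=[CH2:1].O=C1C=C(Br)C(=O)[CH:8]=[CH:7]1>>O=C1C=C(Br)C(=O)[C@H:8]2[C@H:6](C(F)(F)F)[CH:4]=[CH:5][CH2:1][C@@H:7]12`.

Every member does the same thing. Two new bonds form, C1-C7 and C6-C8, and the reacting atoms make a ring of six atoms. In the drawn product, C5-C4 rises to a double bond, while C1-C5, C4-C6 and C7-C8 drop to single bonds.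

Only the group on C6 changes, which puts the variation right on a reacting atom. The other dienes are `[CH2:1]=[CH:5]/[CH:4]=[CH:6]/C`, `[CH2:1]=[CH:5]/[CH:4]=[CH:6]/F`, `[CH2:1]=[CH:5]/[CH:4]=[CH:6]/Br` and `[CH2:1]=[CH:5]/[CH:4]=[CH:6]/OC`. In the trifluoromethyl and methyl members, C6 is bonded to a carbon of the group. In the fluoro and bromo members it is bonded to a halogen, and in the methoxy member to an oxygen.

The forecaster reasoned that the quinone was strongly electron-poor, and that a richer diene would meet it at a lower barrier. The forecaster reasoned that methoxy would give the lowest barrier as the strongest donor, and that methyl would come next as a weaker one. The forecaster mistakenly judged that bromine would donate more effectively than fluorine, though fluorine is the better π donor, and expected that the bromo diene would sit below the fluoro one. The purely withdrawing trifluoromethyl group should give the highest barrier of all.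

Now for the energies: what follows is electronic energy at ωB97M-V/def2-TZVP on geometries from B3LYP-D3(BJ)/def2-SVP in the gas phase wherever nothing else is named, with each barrier counted from the separated molecules. The members are compared by their exo transition states, and the endo ones are left out. The blind forecast that the barriers would rise in the order the methoxy member, the methyl member, the bromo member, the fluoro member and the trifluoromethyl member holds as far as the calculation tells them apart: in rising order of the barrier in electronic energy above the separated molecules at ωB97M-V/def2-TZVP//B3LYP-D3(BJ)/def2-SVP in the gas phase: the methyl member, 13.8 kcal/mol, and the methoxy member, 14.0 kcal/mol, about the same; the fluoro member, 16.5 kcal/mol, and the bromo member, 17.0 kcal/mol, about the same; the trifluoromethyl member, 19.5 kcal/mol.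

The products come next, in rising order of the reaction energy in electronic energy between the separate, relaxed molecules of the two sides at ωB97M-V/def2-TZVP//B3LYP-D3(BJ)/def2-SVP in the gas phase: the bromo member, -46.4 kcal/mol, and the trifluoromethyl member, -45.9 kcal/mol, and the fluoro member, -45.5 kcal/mol, about the same; the methyl member, -44.0 kcal/mol; the methoxy member, -39.5 kcal/mol. Does the reaction energy go along with the barrier here?

Among the five members, in every pair that differs in both, the lower barrier in electronic energy above the separated molecules at ωB97M-V/def2-TZVP//B3LYP-D3(BJ)/def2-SVP in the gas phase goes with the higher reaction energy between the separate, relaxed molecules of the two sides; in two further pairs the barrier differs though the reaction energy does not.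

Now the transition states. Charges are IAO charges and bond orders are Wiberg bond orders in the IAO basis, at B3LYP-D3(BJ)/def2-SVP. The transition state is early in all five members. Take the diene with the oxygen on C6: C6-C8 at the transition state of the methoxy member, 2.46 Å, is longer than C1-C7, 2.06 Å, and C1-C7 is further along than C6-C8 at the transition state of the methoxy member.

Next is the atom that carries the group. Across the series, in rising order of the charge on C6 at the transition state: the bromo member, -0.18 e, and the trifluoromethyl member, -0.17 e, about the same; the methyl member, -0.05 e; the methoxy member, 0.13 e; the fluoro member, 0.20 e. Does the charge on C6 go along with the barrier?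

Among the five members, in five of the seven pairs that differ in both, the lower barrier in electronic energy above the separated molecules at ωB97M-V/def2-TZVP//B3LYP-D3(BJ)/def2-SVP in the gas phase goes with the more positive charge on C6 at the transition state, in the other two with the more negative: the two do not go one way together; in one further pair the barrier differs though that charge does not.

Now the new bond at that same atom. Across the five saddle points, in rising order of the length of C6-C8 at the transition state: the fluoro member, 2.33 Å, and the trifluoromethyl member, 2.34 Å, about the same; the bromo member, 2.38 Å; the methyl member, 2.42 Å; the methoxy member, 2.46 Å. Does that distance go along with the barrier?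

Among the five members, in every pair that differs in both, the lower barrier in electronic energy above the separated molecules at ωB97M-V/def2-TZVP//B3LYP-D3(BJ)/def2-SVP in the gas phase goes with the longer C6-C8 distance at the transition state; in one further pair the barrier differs though that distance does not.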